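The carbonyl oxide `[CH2:7]=[O+:3][O-:9]` is a chain of three heavy atoms. C7 carries two hydrogens and is drawn with a double bond to O3. O3, in the middle of the chain, bears the formal positive charge, and O9 at the open end bears the formal negative charge and has no hydrogen. The partner `Fc1ccccc1CCCC[OH:5]` is an alcohol: O5 carries H5 and stands on a chain of four methylene groups, and the other end of that chain is attached to a benzene ring with a fluorine atom on the adjacent ring carbon. No bond of the ring or of the methylene chain changes as drawn. The whole step is `[CH2:7]=[O+:3][O-:9].Fc1ccccc1CCCC[OH:5]>>Fc1ccccc1CCCC[O:5][CH2:7][O:3][OH:9]`.

The step drawn here, read from left to right, is an addition of the O-H bond of a single water or alcohol molecule across a carbonyl oxide, computed in the gas phase.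

The product `Fc1ccccc1CCCC[O:5][CH2:7][O:3][OH:9]` has O5 bonded to C7, C7 bonded to O3, O3 bonded to O9, and the former H5 on O9. Comparing the two sides, C7-O5 forms, O9-H5 forms and O5-H5 breaks, so two bonds form and one breaks. C7-O3 drops to a single bond, and O3 and O9 lose their formal charges. H5 changes its oxygen, from O5 to O9, and these two oxygens end up joined through C7 and O3. What remains open is the energy along the way and the sequence of the bond changes.

Unless the sentence names something else, read every energy as electronic energy at B3LYP-D3(BJ)/def2-SVP in the gas phase and every barrier as measured from the complex of the two partners. Bond orders are Wiberg bond orders in the IAO basis and charges are IAO charges.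

The atoms to look at on the climb are O5 and C7, then H5 between O5 and O9. 25% of the way along the stretch of the path in which the bonds change, the electronic energy at B3LYP-D3(BJ)/def2-SVP in the gas phase lies 4.6 kcal/mol above the complex of the two partners; C7-O5 measures 2.12 Å (bond order 0.26), O9-H5 measures 1.61 Å (0.18), O5-H5 measures 1.02 Å (0.69).

Where does the transition state lie? 30% of the stretch of the path in which the bonds change lies before the transition state. How high does it stand? The climb comes out as a barrier of 4.6 kcal/mol at B3LYP-D3(BJ)/def2-SVP in the gas phase, in electronic energy, above the complex of the two partners, beside a barrier of 2.7 kcal/mol at ωB97M-V/def2-TZVP//B3LYP-D3(BJ)/def2-SVP in the gas phase, in electronic energy, above the complex of the two partners.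

How far have the bonds come at that saddle point? At the transition state the three forming and breaking bonds stand, on average, at 19% of their change in bond order; under 40% counts as early and over 60% as late, so it is early; the per cent of the stretch measures something else, the place on the way. How do C7-O5 and O5-H5 compare there? At the transition state, O5-H5 is less advanced than C7-O5. And O9-H5 beside O5-H5? O9-H5 and O5-H5 are about equally far along at the transition state.

Do O9-H5 and O5-H5 change one after the other or together along the path? Along the path O9-H5 and O5-H5 change together. O9-H5 is half changed at 49% of the stretch of the path in which the bonds change, and O5-H5 is half changed at 50% of that stretch. In the calculation, the path runs in one stage.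

The next place to look is again at C7-O5, O9-H5 and O5-H5. 99% of the way along the stretch of the path in which the bonds change, the electronic energy at B3LYP-D3(BJ)/def2-SVP in the gas phase lies 35.0 kcal/mol below the complex of the two partners; C7-O5 measures 1.42 Å (bond order 0.96), O9-H5 measures 0.98 Å (0.80), O5-H5 measures 1.85 Å (0.06). The path goes on beyond the point at 99% of that stretch: the energy there is still 6.0 kcal/mol above the minimum at the product end of the path. The calculation gives a reaction energy of -41.0 kcal/mol at B3LYP-D3(BJ)/def2-SVP in the gas phase, in electronic energy, between the minima at the two ends of the path.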